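`CC[C:7]1=[CH:6][CH:9]=[CH:8]C1.NC(=O)[CH:4]=[CH2:5]`

How high is the barrier for this step, and does that number stay the same whichever way it is worked out?

Good question, so let us begin with the structures. The diene carbons C7, C6, C9 and C8 lie in a row on a five-membered ring. An ethyl group sits on C7 at one end of that row, while C8 at the other end carries only a hydrogen. On the alkene, a carbamoyl group sits on C4, and its neighbour C5 is a methylene end. The step as drawn is `CC[C:7]1=[CH:6][CH:9]=[CH:8]C1.NC(=O)[CH:4]=[CH2:5]>>CC[C@:7]12C[C@H:8]([CH:9]=[CH:6]1)[CH2:5][C@@H:4]2C(N)=O`.

As drawn, from left to right, this step is a Diels-Alder reaction.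

Reading the drawing, C7-C4 and C8-C5 are the new bonds that form. C4-C5 drops to a single bond, C7-C6 and C9-C8 each drop to a single bond, and C6-C9 rises to a double bond. The ring's methylene carbon ends up as a bridge between C7 and C8. The reacting atoms form a ring of six atoms at the transition state, and its shape is endo, with the amide carbonyl group s-cis to the C4-C5 double bond.

What might one think from the structures alone? The forecaster reasoned that the ethyl group on C7 feeds electron density into the diene and that the amide on C4 draws it out of the alkene. It judged the amide a mild activator, and it expected the barrier to show that. The forecaster reasoned that turning two pi bonds into two sigma bonds should release energy. It expected the new quaternary carbon at C7 and the lost conjugation of the amide to temper that release slightly.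

Now for the number itself. Here the level is ωB97M-V/def2-TZVP//B3LYP-D3(BJ)/def2-SVP in the gas phase, energies are told in electronic energy and a barrier is measured from the separated molecules, save where something else is named. For this saddle point, the calculation gives a 12.2 kcal/mol barrier above the separated molecules, in electronic energy at ωB97M-V/def2-TZVP//B3LYP-D3(BJ)/def2-SVP in the gas phase. The blind forecast of 17.5 kcal/mol for the barrier in electronic energy above the separated molecules at ωB97M-V/def2-TZVP//B3LYP-D3(BJ)/def2-SVP in the gas phase came out 5.3 kcal/mol too high.

Does the number stay put when the level is changed? Keep the same geometries and work out the energies again. With the saddle point and the minima on both sides kept as optimised at B3LYP-D3(BJ)/def2-SVP, the barrier in electronic energy above the separated molecules in the gas phase comes to 6.2 kcal/mol at B3LYP-D3(BJ)/def2-SVP, 10.6 kcal/mol at B3LYP-D3(BJ)/def2-TZVP, 9.9 kcal/mol at M06-2X/6-311+G(d,p), 14.0 kcal/mol at ωB97X-D/def2-TZVP and 12.2 kcal/mol at ωB97M-V/def2-TZVP. Each comparison can also be made against the level that supplied the geometries. For one pair, in electronic energy in the gas phase, the change from B3LYP-D3(BJ)/def2-SVP to B3LYP-D3(BJ)/def2-TZVP//B3LYP-D3(BJ)/def2-SVP raises the barrier, counted from the separated molecules, by 4.4 kcal/mol. For a second pair, in electronic energy in the gas phase, the change from B3LYP-D3(BJ)/def2-SVP to M06-2X/6-311+G(d,p)//B3LYP-D3(BJ)/def2-SVP raises the barrier, counted from the separated molecules, by 3.7 kcal/mol. For a third pair, in electronic energy in the gas phase, the change from B3LYP-D3(BJ)/def2-SVP to ωB97X-D/def2-TZVP//B3LYP-D3(BJ)/def2-SVP raises the barrier, counted from the separated molecules, by 7.8 kcal/mol.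

Where does the step lead, then? The path shows a -21.4 kcal/mol reaction energy between the minima at the two ends of the path, in electronic energy at B3LYP-D3(BJ)/def2-SVP in the gas phase. The step has a -25.5 kcal/mol reaction energy between the minima at the two ends of the path, in electronic energy at ωB97M-V/def2-TZVP//B3LYP-D3(BJ)/def2-SVP in the gas phase. The calculation reports a -30.0 kcal/mol reaction energy between the separate, relaxed molecules of the two sides, in electronic energy at ωB97M-V/def2-TZVP//B3LYP-D3(BJ)/def2-SVP in the gas phase. The blind forecast of -27.0 kcal/mol for the reaction energy in electronic energy between the separate, relaxed molecules of the two sides at ωB97M-V/def2-TZVP//B3LYP-D3(BJ)/def2-SVP in the gas phase came out 3.0 kcal/mol too high.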